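The bonds to be made and broken are labelled in `C=[CH:7][NH:8]C.N/[N:3]=[CH:4]/N>>C=[CH:7][N:3](N)[CH:4](N)[NH:8]C`: N8-C4 and C7-N3 form, N8-C7 breaks, and C4-N3 drops to a single bond. A class means here the same pattern of bonds that form, break or change their order, between the same elements; its members are steps of two public data sets, computed anew.

The first molecule, `C=[CH:7][NH:8]C`, is a secondary enamine. Its nitrogen, N8, bears a methyl group, one hydrogen and a vinyl group. That vinyl group is attached through C7, which bears one hydrogen and is double-bonded to a terminal methylene. The second molecule, `N/[N:3]=[CH:4]/N`, is an open chain of four heavy atoms with a single carbon, C4. This carbon bears one hydrogen and an amino group and is double-bonded to N3, which bears a second amino group. Neither molecule contains a ring, and neither carries a formal charge as drawn.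

The reacting atoms are therefore N8 and C7 of the enamine and N3 and C4 of its partner. At the saddle point, these reacting atoms form a ring of four atoms. The methyl group, the terminal methylene and both amino groups stand outside the set of reacting atoms, and none of their bonds appears among those that change. The carbon-carbon double bond of the vinyl group is drawn in both the reactant and the product.

The product, `C=[CH:7][N:3](N)[CH:4](N)[NH:8]C`, is an open chain in which N8-C4 and C7-N3 are the new bonds. N3 now bears the vinyl group, its amino group and C4, while C4 bears its hydrogen, its amino group, N3 and N8, and N8 bears its methyl group and its hydrogen.

Gas phase, electronic energies, barriers from the separated molecules; the geometries come from B3LYP-D3(BJ)/def2-SVP. This step's barrier is 61.2 kcal/mol at M06-2X/def2-TZVP and 60.5 kcal/mol at ωB97M-V/def2-TZVP: it moves by -0.7 kcal/mol. Its class, 106 steps computed alike, has a median of -0.8 kcal/mol for that change, with eight of ten from -1.7 kcal/mol to 0.0 kcal/mol: this step lies inside that span. What to allow for on a next step of this class computed alike: 0.9 kcal/mol around the barrier at M06-2X/def2-TZVP with the class's median added, as in eight of ten or more of these steps. This step's own sum, 60.4 kcal/mol, misses its barrier at ωB97M-V/def2-TZVP by 0.1 kcal/mol: within the allowance; taken as it is, the barrier at M06-2X/def2-TZVP misses that at ωB97M-V/def2-TZVP by 0.7 kcal/mol; this step is one of the 106 steps counted.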